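Look at `C1[CH:7]=[CH:1][CH:9]=[CH:5]1.C[CH:8]=[S:6]>>C[C@@H:8]1[C@H:7]2C[C@H:5]([CH:9]=[CH:1]2)[S:6]1` and ask which groups sit on the reacting atoms. As drawn, from left to right, this step is a hetero-Diels-Alder reaction of a diene with a thiocarbonyl compound. What does each reacting atom carry? C7 and C5, the two ends of the diene, each bear one hydrogen, and each is bonded to the same methylene carbon of cyclopentadiene, the five-membered ring on the left. C8 of thioacetaldehyde, the partner, bears a methyl group and one hydrogen, and S6 is bonded to C8 alone. What do you find on the right? The product is a bridged bicycle: a six-membered ring of C7, C1, C9, C5, S6 and C8, with the methylene carbon spanning C7 and C5. Which bonds are new? C7-C8 forms and C5-S6 forms. C7-C1 and C9-C5 each drop to a single bond, C1-C9 rises to a double bond, and C8-S6 drops to a single bond. One set of geometries, optimised at B3LYP-D3(BJ)/def2-SVP, serves both levels; electronic energies in the gas phase are used throughout; a reaction energy is the difference between the separate, relaxed molecules of the two sides. This step's reaction energy reads -21.2 kcal/mol at B3LYP/def2-SVP and -29.8 kcal/mol at B3LYP-D3(BJ)/def2-SVP; that is a shift of -8.6 kcal/mol. For this class (160 counted steps), the same change of level shifts the reaction energy by -11.5 kcal/mol in the median, by -14.2 kcal/mol to -7.9 kcal/mol in eight of ten; among those counted, this step lies inside that span. With a further step of this class in hand, take 11.5 kcal/mol off the value at B3LYP/def2-SVP, and the result estimates that step's reaction energy at B3LYP-D3(BJ)/def2-SVP, allowing 3.6 kcal/mol (how far that span reaches from its median); the margin is on the shift between the two levels alone, not on how accurate either level is. On this step: -21.2 kcal/mol less 11.5 kcal/mol gives -32.7 kcal/mol; at B3LYP-D3(BJ)/def2-SVP the calculation gives -29.8 kcal/mol, 2.9 kcal/mol away, inside the margin; taken over unchanged, the value at B3LYP/def2-SVP would lie 8.6 kcal/mol from the one at B3LYP-D3(BJ)/def2-SVP.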